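`CO/[CH:5]=[CH:3]/[CH:4]=[CH2:8].C=C[CH:9]=[O:7]`

The methoxy group sits on C5, a terminal carbon of the diene `CO/[CH:5]=[CH:3]/[CH:4]=[CH2:8]`, and its oxygen links C5 to a methyl group. Along the chain, C5 is doubly bonded to C3, C3 is singly bonded to C4, and C4 is doubly bonded to C8, the methylene end of the diene. The partner `C=C[CH:9]=[O:7]` is acrolein: C9 is its aldehyde carbon, doubly bonded to O7, and the vinyl group stands on C9, next to the carbon-oxygen double bond. Of the four atoms that take up new bonds, C5 bears the methoxy group and C9 bears the vinyl group, whereas C8 carries two hydrogens and O7 carries no substituent.

The reaction as drawn is `CO/[CH:5]=[CH:3]/[CH:4]=[CH2:8].C=C[CH:9]=[O:7]>>C=C[C@H:9]1[CH2:8][CH:4]=[CH:3][C@H:5](OC)[O:7]1`. The methylene end of the diene joins the aldehyde carbon as C8-C9 forms, and the aldehyde oxygen joins the methoxy-bearing carbon as C5-O7 forms. No bond breaks outright. C9-O7 drops to a single bond, C8-C4 drops to a single bond, and C3-C5 drops to a single bond, while C4-C3 rises to a double bond. At the transition state the reacting atoms form a ring of six atoms, and the path taken is the exo one.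

The product `C=C[C@H:9]1[CH2:8][CH:4]=[CH:3][C@H:5](OC)[O:7]1` contains a six-membered ring of five carbons and one oxygen. Going round it, O7 is bonded to C9, then come C8, C4 and C3, and C5 closes the ring back onto O7. The methoxy group stays on C5, which now carries two oxygens and is an acetal carbon. The vinyl group stays on C9, with its own double bond unchanged. C8 is now a ring methylene between C9 and C4, and the one double bond of the ring joins C4 and C3. C5 and C9 flank O7, and both are drawn as stereocentres.

As drawn, this reaction is a hetero-Diels-Alder reaction of a diene with a heterodienophile; a card of that class is counted over 36 such reactions that we have computed ourselves, each with a path that joins its two ends; all of them are computed here along the path that takes the exo approach, and pair butadiene or a 1-substituted open-chain diene with an aliphatic aldehyde. Energies are electronic energies at ωB97M-V/def2-TZVP//B3LYP-D3(BJ)/def2-SVP in the gas phase; a barrier counts from the separated molecules. Eight of ten barriers of the card lie between 21.1 kcal/mol and 30.8 kcal/mol; the median is 27.4 kcal/mol. How far such an estimate carries, the members show: left out in turn and given the median of the others, they are missed by 2.8 kcal/mol on the mean; for 50% of them the estimate lies within two kcal/mol. Left out in its turn, this reaction is given 27.5 kcal/mol. Calculated, the barrier is 22.1 kcal/mol. Against the card's middle eight tenths this barrier lies inside the span. The estimate is 5.4 kcal/mol too high; this miss is larger than the card's mean error, 2.8 kcal/mol. At the saddle point, C8-C9 measures 2.00 Å to 2.19 Å in eight of ten of the card's reactions, 2.08 Å by the card's estimate and 2.01 Å in the calculation; C5-O7 measures 1.87 Å to 2.05 Å in eight of ten of the card's reactions, 1.97 Å by the card's estimate and 2.05 Å in the calculation. By how far its bonds have changed, this is a central transition state.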